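`Br[C:4]([CH:3]=[CH2:6])=[CH2:1].CCOC[CH:7]=[O:5]`

I read the groups first. Bromine sits on C4, which carries C1 as a methylene end and C3 as its other neighbour. C3 is joined to the second methylene end, C6. In the other molecule, C7 is the aldehyde carbon, double-bonded to O5, and it carries the ethoxymethyl chain. Now the step as drawn: `Br[C:4]([CH:3]=[CH2:6])=[CH2:1].CCOC[CH:7]=[O:5]>>CCOC[C@@H:7]1[CH2:6][CH:3]=[C:4](Br)[CH2:1][O:5]1`.

The step drawn here, read from left to right, is a hetero-Diels-Alder reaction of a diene with a heterodienophile.

I commit to the bond changes. C6-C7 forms. C1-O5 forms. C7-O5 drops to a single bond. C6-C3 drops to a single bond, and so does C4-C1. C3-C4 rises to a double bond. The drawn product holds a six-membered ring of O5, C7, C6, C3, C4 and C1. At the transition state the reacting atoms form a ring of six atoms, in the endo shape.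

How high is the climb, and how far down does the step lead? I start from what a forecaster reasoned from the structures alone. The forecaster reasoned that a carbonyl with no acid on its oxygen was a poorer partner than an alkene. The forecaster expected the ethoxymethyl chain to do little to activate the carbonyl. It expected a barrier above that of a comparable all-carbon case. The forecaster thought that trading two pi bonds for two sigma bonds should run downhill. It reasoned that the lost carbon-oxygen pi bond was strong. It expected that loss to reduce the energy released. It expected the bromine on the surviving double bond to do little to the product.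

Now I need an energy. The setting, unless another is named: electronic energy, ωB97M-V/def2-TZVP//B3LYP-D3(BJ)/def2-SVP, the gas phase, with a barrier measured from the separated molecules. For this saddle point the calculation gives a 24.5 kcal/mol barrier above the separated molecules, in electronic energy at ωB97M-V/def2-TZVP//B3LYP-D3(BJ)/def2-SVP in the gas phase. The blind forecast of 27.0 kcal/mol for the barrier in electronic energy above the separated molecules at ωB97M-V/def2-TZVP//B3LYP-D3(BJ)/def2-SVP in the gas phase was 2.5 kcal/mol too high.

What do other methods give on the same geometries? With the saddle point and the minima on both sides kept as optimised at B3LYP-D3(BJ)/def2-SVP, the barrier in electronic energy above the separated molecules in the gas phase comes to 17.9 kcal/mol at B3LYP-D3(BJ)/def2-SVP, 26.7 kcal/mol at B3LYP/6-31G(d), 19.7 kcal/mol at PBE0-D3(BJ)/def2-TZVP, 21.3 kcal/mol at ωB97X-D/def2-SVP and 24.5 kcal/mol at ωB97M-V/def2-TZVP. I now set each one against the method of the geometry. From B3LYP-D3(BJ)/def2-SVP to B3LYP/6-31G(d)//B3LYP-D3(BJ)/def2-SVP the barrier, counted from the separated molecules, rises by 8.8 kcal/mol; both barriers are in electronic energy in the gas phase. The second comparison is this: from B3LYP-D3(BJ)/def2-SVP to PBE0-D3(BJ)/def2-TZVP//B3LYP-D3(BJ)/def2-SVP the barrier, counted from the separated molecules, rises by 1.8 kcal/mol; both barriers are in electronic energy in the gas phase. The third runs the same way: from B3LYP-D3(BJ)/def2-SVP to ωB97X-D/def2-SVP//B3LYP-D3(BJ)/def2-SVP the barrier, counted from the separated molecules, rises by 3.4 kcal/mol; both barriers are in electronic energy in the gas phase.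

Now I go to the end of the step. The path ends with a -25.3 kcal/mol reaction energy between the minima at the two ends of the path, in electronic energy at ωB97M-V/def2-TZVP//B3LYP-D3(BJ)/def2-SVP in the gas phase. The geometry's own method gives a -23.7 kcal/mol reaction energy between the minima at the two ends of the path, in electronic energy at B3LYP-D3(BJ)/def2-SVP in the gas phase. I also note a -29.3 kcal/mol reaction energy between the separate, relaxed molecules of the two sides, in electronic energy at ωB97M-V/def2-TZVP//B3LYP-D3(BJ)/def2-SVP in the gas phase. For the energy of the whole step, the blind forecast of -17.0 kcal/mol for the reaction energy in electronic energy between the separate, relaxed molecules of the two sides at ωB97M-V/def2-TZVP//B3LYP-D3(BJ)/def2-SVP in the gas phase was 12.3 kcal/mol too high.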